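`O=c1o[cH:8][cH:4][cH:9][cH:6]1.Cc1ccc([CH:3]=[CH2:7])cc1>>Cc1ccc([C@H:3]2[C@@H:6]3C(=O)O[C@@H:8]([CH:4]=[CH:9]3)[CH2:7]2)cc1`

`O=c1o[cH:8][cH:4][cH:9][cH:6]1.CCC[CH:3]=[CH2:7]>>CCC[C@H:3]1[C@@H:6]2C(=O)O[C@@H:8]([CH:4]=[CH:9]2)[CH2:7]1`

Taken from left to right as drawn, each of the two reactions is a Diels-Alder reaction of a 2-pyrone with an alkene.

One group separates the two reactions: C3 bears a 4-methylphenyl group in the 4-methylphenyl member and a propyl group in the propyl member. The left-hand side of each reaction holds the pyrone and an alkene as separate molecules. In the pyrone ring, C6 is bonded to the carbonyl carbon and C8 to the ring oxygen, with C9 and C4 between them. The alkene has its double bond between C3 and C7, and C7 is a methylene end. The right-hand side of each reaction is one molecule, a bridged bicycle. Two bonds form, C6-C3 and C8-C7, and no bond breaks as drawn. C3-C7, C6-C9 and C4-C8 each drop to a single bond, and C9-C4 rises to a double bond. The new carbocycle has six ring atoms. The carbonyl carbon and the ring oxygen now form a bridge between C6 and C8. The changed group stands directly on C3, an atom whose bonds change: on the left-hand side on a carbon of the alkene double bond, on the right-hand side on a ring carbon bonded to C6 and C7. In the 4-methylphenyl member, an aromatic ring carbon is bonded to C3, and the methyl group stands further off, on the opposite carbon of that ring. In the propyl member, a chain of three carbons starts at C3.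

Two reaction energies within 1.0 kcal/mol of each other are too close to call; otherwise the more negative one is named as the lower; the four numbers rest on the structures optimised at B3LYP-D3(BJ)/def2-SVP, on which the harmonic frequencies are computed at the same level; both reaction energies are defined alike: the difference between the separate, relaxed molecules of the two sides, with the left-hand side subtracted; the level B3LYP-D3(BJ)/def2-SVP and the gas phase are common to the four reaction energies; each free energy is that of ideal gases at 1 atm and 298.15 K; two molecules end as one in both reactions: translation and rotation are given up for vibration, a loss of entropy that the free energy counts and the electronic energy does not. Taken in electronic energy, the reaction energy is -23.3 kcal/mol in the 4-methylphenyl member's case and -26.5 kcal/mol in the propyl member's; the difference comes to 3.2 kcal/mol, and the lower value belongs to the propyl member. In free energy the 4-methylphenyl member shows a reaction energy of -4.6 kcal/mol, the propyl member one of -7.7 kcal/mol: the propyl member is lower in reaction energy by 3.1 kcal/mol. The difference, the propyl member's reaction energy less the 4-methylphenyl member's, is itself a reaction energy: that of a formal exchange, the propyl member's reaction run forwards and the 4-methylphenyl member's run backwards. Between electronic energy and free energy the shifts in reaction energy are +18.7 kcal/mol for the 4-methylphenyl member, +18.8 kcal/mol for the propyl member; the difference was -3.2 kcal/mol and becomes -3.1 kcal/mol: a change of 0.1 kcal/mol. For this class the count runs over 168 pairs, which draw on 123 reactions: the median sizes are 18.7 kcal/mol for the shift of a reaction energy and 0.3 kcal/mol for the change of a difference; in eight pairs out of ten the change stays at 0.7 kcal/mol or less; a lower member can be named in electronic energy in 118 pairs: in free energy the same member is lower in 105, the other in none, and the call is too close in 13; this pair was itself counted for the class. If a further pair from the class is to be judged, no correction is applied: the difference in electronic energy is taken over in free energy, and eight times out of ten that misses by 0.7 kcal/mol or less; in 105 of the 118 ranked pairs the lower member stays the same; for a single reaction energy the median shift is 18.7 kcal/mol: at least twice a difference's 0.3 kcal/mol; the 0.7 kcal/mol reflects how the differences scatter, not how accurate the harmonic treatment is. The rule, applied to this pair, misses by 0.1 kcal/mol, within the 0.7 kcal/mol allowed; in electronic energy as in free energy, the lower reaction energy belongs to the propyl member.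

How often such an estimate holds was counted on some computed cases of the class; for further cases it may hold less often.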